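What is the barrier of the step `Cc1ccc([C:7]2=[CH:1][CH:2]=[CH:6][C@H:9]2[SiH3:8])cc1>>Cc1ccc([C@:7]2([SiH3:8])[CH:1]=[CH:2][CH:6]=[CH:9]2)cc1`, and how does the quoted number depend on the level of theory and the medium?

The ring has five atoms, and in the reactant C9 is its one saturated carbon, carrying the silyl group and a hydrogen. C7 stands next to C9, carries the tolyl group and is joined to C1 by a double bond. In the product C7 holds both the tolyl group and the silyl group, and C9 is a ring carbon with one hydrogen. Si8-C7 forms and Si8-C9 breaks. C9-C6 rises to a double bond, C1-C2 rises to a double bond, C7-C1 drops to a single bond and C2-C6 drops to a single bond.

As drawn, from left to right, this step is a [1,5]-sigmatropic shift of a silyl group around a cyclopentadiene ring.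

The forecaster reasoned that a large, polarizable silicon atom would bridge the ring edge cheaply. It expected the cost of stretching one carbon-silicon bond while forming the other to stay small. The forecaster judged that the tolyl group would govern the reaction energy. With C7 saturated, the tolyl group should lose its conjugation with the diene. Sharing one ring carbon with the silyl group should add a further cost. From both effects the forecaster inferred that the product would lie above the reactant.

Several numbers can be called the barrier of this one saddle point, so a convention comes first. The level is ωB97M-V/def2-TZVP//B3LYP-D3(BJ)/def2-SVP in the gas phase and the energies are given in electronic energy, unless something else is named; a barrier is counted from the reactant at its lowest located minimum. The climb from the reactant comes out as a 14.4 kcal/mol barrier in electronic energy above the reactant at its lowest located minimum at ωB97M-V/def2-TZVP//B3LYP-D3(BJ)/def2-SVP in the gas phase. The blind forecast of 16.0 kcal/mol for the barrier in electronic energy above the reactant at its lowest located minimum at ωB97M-V/def2-TZVP//B3LYP-D3(BJ)/def2-SVP in the gas phase was 1.6 kcal/mol too high, which counts as a hit.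

The next thing to vary is the level of theory on unchanged structures. With the saddle point and the minima on both sides kept as optimised at B3LYP-D3(BJ)/def2-SVP, the barrier in electronic energy above the reactant at its lowest located minimum in the gas phase comes to 17.0 kcal/mol at B3LYP-D3(BJ)/def2-SVP, 14.3 kcal/mol at M06-2X/6-311+G(d,p), 14.7 kcal/mol at M06-2X/6-31G(d), 16.4 kcal/mol at ωB97X-D/def2-SVP and 14.4 kcal/mol at ωB97M-V/def2-TZVP. Each of these levels can now be set against the one that made the geometries. Going from B3LYP-D3(BJ)/def2-SVP to M06-2X/6-311+G(d,p)//B3LYP-D3(BJ)/def2-SVP, in electronic energy in the gas phase, lowers the barrier, counted from the reactant at its lowest located minimum, by 2.7 kcal/mol. Likewise, going from B3LYP-D3(BJ)/def2-SVP to M06-2X/6-31G(d)//B3LYP-D3(BJ)/def2-SVP, in electronic energy in the gas phase, lowers the barrier, counted from the reactant at its lowest located minimum, by 2.3 kcal/mol. The third comparison stays on the same structures: going from B3LYP-D3(BJ)/def2-SVP to ωB97X-D/def2-SVP//B3LYP-D3(BJ)/def2-SVP, in electronic energy in the gas phase, moves the barrier, counted from the reactant at its lowest located minimum, by 0.6 kcal/mol, which counts as about the same.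

The medium is the last thing varied, with two continuum models for each of two solvents. For toluene, going from the gas phase to a conductor-like polarizable continuum model of toluene at B3LYP-D3(BJ)/def2-SVP, in electronic energy, moves the barrier, counted from the reactant at its lowest located minimum, by 0.0 kcal/mol, which counts as about the same. Going from the gas phase to the SMD (solvation model based on density) continuum model of toluene at B3LYP-D3(BJ)/def2-SVP, in electronic energy, moves the barrier, counted from the reactant at its lowest located minimum, by 0.2 kcal/mol, which counts as about the same. For acetonitrile, going from the gas phase to a conductor-like polarizable continuum model of acetonitrile at B3LYP-D3(BJ)/def2-SVP, in electronic energy, moves the barrier, counted from the reactant at its lowest located minimum, by 0.1 kcal/mol, which counts as about the same. Going from the gas phase to the SMD (solvation model based on density) continuum model of acetonitrile at B3LYP-D3(BJ)/def2-SVP, in electronic energy, moves the barrier, counted from the reactant at its lowest located minimum, by 0.2 kcal/mol, which counts as about the same.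

What remains is where the step leads. This step has a reaction energy of 5.4 kcal/mol in electronic energy between the minima at the two ends of the path at ωB97M-V/def2-TZVP//B3LYP-D3(BJ)/def2-SVP in the gas phase. The same path carries a reaction energy of 7.6 kcal/mol in electronic energy between the minima at the two ends of the path at B3LYP-D3(BJ)/def2-SVP in the gas phase. The two sides show a reaction energy of 5.4 kcal/mol in electronic energy between the separate, relaxed molecules of the two sides at ωB97M-V/def2-TZVP//B3LYP-D3(BJ)/def2-SVP in the gas phase. The blind forecast of 5.0 kcal/mol for the reaction energy in electronic energy between the separate, relaxed molecules of the two sides at ωB97M-V/def2-TZVP//B3LYP-D3(BJ)/def2-SVP in the gas phase was 0.4 kcal/mol too low, which counts as a hit.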